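The carbon that reacts carries a chlorine, and its ring neighbours are a ring nitrogen on one side and, on the other, a ring carbon bearing a nitrogen of the methylpiperazine: `O=C(c1n[c:9](c(N2CCN(CC2)C)nc1N)[Cl:5])N=C(N)N.C[NH:8]C>>c1(n[c:9](c(nc1N)N1CCN(C)CC1)[NH+:8](C)C)C(N=C(N)N)=O.[Cl-:5]`. Further round the same six-membered ring stand an amino group and an acylguanidine. The incoming dimethylamine has two methyl groups and one hydrogen on N8. The change drawn is an attack of a neutral amine on a heteroaryl carbon that bears chlorine. Between the two sides of the drawing, C9-N8 forms and C9-Cl5 breaks. In the product N8 carries two methyl groups, one hydrogen and a formal positive charge, and Cl5 stands alone as chloride.

As a chemist planning this reaction, I want to know how high the barrier is, and whether one number can answer that. Does the figure stay put when the kind of energy changes? Does it stay put when the count begins somewhere else?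

For what comes next, gas-phase electronic energy is meant, measured from the isolated molecules, if nothing else is said. Energies and geometries were computed with OrbMol v2, which is a neural network potential. This step has a barrier of 25.2 kcal/mol above the separate molecules, in electronic energy. The path was traced from a single starting conformer.

Now the kind of energy. The treatment of low modes after Grimme gives each vibration an entropy between that of a harmonic oscillator and that of a free rotor, the softer the vibration the closer to the rotor, while zero-point energy and enthalpy stay harmonic. In free energy (low modes after Grimme, 1 atm and 298 K), the barrier counted from the separated molecules stands 14.6 kcal/mol higher than in electronic energy. The step then shows a barrier of 39.8 kcal/mol above the separated molecules, in free energy.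

Next, the zero of the count. The two partners can be taken as separate molecules or as the pair that they form. The electronic barrier is 8.0 kcal/mol higher from the partners' complex than from the isolated molecules. The same saddle point shows a barrier of 33.2 kcal/mol above the complex of the two partners, in electronic energy. Beside it stands a barrier of 35.2 kcal/mol above the partners' complex, in free energy.

And where does the step lead? The reaction has a reaction energy that comes to -15.1 kcal/mol between the path's two minima, the products lying together as an ion pair (the zero here is the complex, not the isolated molecules), in electronic energy. The potential mimics ωB97M-V/def2-TZVPD. The energy of the saddle point was lowered by three tenths of a kcal/mol, to match DFT on steps of this kind.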